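`CC(C)[C@:1]1(C)[CH:5]=[CH:8][S:4]1`

A methyl group and an isopropyl group sit on C1, a stereocentre as drawn, which is bonded to S4 in the ring; C5 and C8 each carry one hydrogen, and S4 carries nothing beyond its two ring bonds. The step as drawn is `CC(C)[C@:1]1(C)[CH:5]=[CH:8][S:4]1>>CC(C)/[C:1](C)=[CH:5]/[CH:8]=[S:4]`. The step drawn here, read from left to right, is a four-electron ring opening of a 2H-thiete. The reactant is a four-membered ring of C1, C5, C8 and S4, with C5 and C8 joined by a double bond. The S4-C1 bond breaks, which opens the ring. C8-C5 drops to a single bond, while S4-C8 rises to a double bond and C5-C1 rises to a double bond. The product is an open-chain thioaldehyde, with S4 at its end and C1 now an alkene carbon bearing the methyl and isopropyl groups, the methyl group drawn on the same side of the new C5-C1 double bond as C8. Electronic energies in the gas phase, barriers from the reactant at its lowest located minimum; both levels on geometries from B3LYP-D3(BJ)/def2-SVP. This step's barrier reads 22.7 kcal/mol at B3LYP/def2-SVP and 23.3 kcal/mol at B3LYP-D3(BJ)/def2-SVP, a move by +0.6 kcal/mol. Of its class 106 steps are computed alike: for them that move has a median of +0.2 kcal/mol, and eight of ten lie between -0.5 kcal/mol and +0.7 kcal/mol: this step lies inside that span. In the median the class hardly moves, by +0.2 kcal/mol: what matters is the allowance; for a next step computed alike expect the barrier at B3LYP-D3(BJ)/def2-SVP within 0.7 kcal/mol of its barrier at B3LYP/def2-SVP plus the class's median: among the steps counted the allowance covered eight of ten or more. Taken as it is, this step's barrier at B3LYP/def2-SVP misses the one at B3LYP-D3(BJ)/def2-SVP by 0.6 kcal/mol; counting the median in, the sum is 22.9 kcal/mol, the distance 0.4 kcal/mol: within the allowance. The 106 steps counted include this step.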